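The bonds that have to be made and broken in `C[C:9]1=[CH:6][NH:8]C(N)NC1=O>>C[C@:9]12C(=O)N[C@@H](N)[N@H+:8]1[CH-:6]2`: which are they, between which labelled atoms, and what barrier does the step carry? What changes in this step is this: a carbon-nitrogen bond forms and a carbon-carbon double bond becomes a single bond; the class of this step holds steps that start from one molecule, taken from a public data set and computed anew, that share one pattern of such changes with it. Membership goes by the changing bonds and by which of them share an atom, not by what else the molecule bears; the largest member has 10 non-hydrogen atoms. N8-C9 is the one bond that forms, C9-C6 drops to a single bond, and no bond breaks outright. The reactant is a neutral six-membered ring made up of C9, C6, N8, a saturated carbon, a second ring nitrogen and a carbonyl carbon that closes back onto C9. C9 is an alkene carbon bearing a methyl group and the carbonyl carbon. C6, its partner in the double bond, bears one hydrogen and is bonded to N8. N8 bears one hydrogen and is also joined to the saturated carbon, which carries an amino group and one hydrogen. N8 and C9 are both neighbours of C6, so the new bond links two atoms that share a neighbour. In the product, a three-membered ring and a five-membered ring share N8-C9. C9 now has four neighbours and bears no hydrogen. N8, with its hydrogen and three bonds to carbon, has a formal positive charge, and C6, with its one hydrogen, has a formal negative charge. Counted from the minimum at the reactant end of the path: electronic energies, gas phase, geometries from B3LYP-D3(BJ)/def2-SVP throughout. -0.2 kcal/mol: by so much this step's barrier moves from B3LYP/def2-SVP, 81.1 kcal/mol, to B3LYP-D3(BJ)/def2-SVP, 80.9 kcal/mol. Eight of ten of the 96 steps of its class computed alike show a move between -1.3 kcal/mol and +0.4 kcal/mol, with a median of -0.4 kcal/mol: this step lies inside that span. The class's median move is small, -0.4 kcal/mol, so it is the allowance that counts; for a next step of this class computed alike, add the class's median to its barrier at B3LYP/def2-SVP and allow 0.9 kcal/mol either way for the barrier at B3LYP-D3(BJ)/def2-SVP: the sum lay that near in eight of ten or more of the steps counted. Taken as it is, this step's barrier at B3LYP/def2-SVP misses the one at B3LYP-D3(BJ)/def2-SVP by 0.2 kcal/mol; the class's median added gives a sum of 80.7 kcal/mol, 0.2 kcal/mol away: within the allowance. This step belongs to the 96 steps counted.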